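I start where the forecaster started. The forecaster thought of a ring closure in which a four-carbon unit adds across a double bond and six electrons move at once. I keep that thought and first look at what is drawn.

The reaction is `CO/[CH:1]=[CH:7]/[CH:4]=[CH2:6].NC(=O)[CH:3]=[CH2:9]>>CO[C@@H:1]1[CH:7]=[CH:4][CH2:6][C@@H:3](C(N)=O)[CH2:9]1`. To fix names, partner A is `[CH2:6]=[CH:4]/[CH:7]=[CH:1]/OC`, which bears C1, C4, C6 and C7, and partner B is `[CH2:9]=[CH:3]C(N)=O`, which bears C3 and C9. The methoxy group stands on C1. The amide group stands on C3. C6 and C9 are the two methylene ends. C6-C3 forms. C1-C9 forms. In the product the ring holds six atoms, and C4-C7 rises to a double bond. C6-C4 drops to a single bond. C7-C1 drops to a single bond. C3-C9 drops to a single bond.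

Now the forecaster's reasoning, step by step. The forecaster reasoned that the methoxy group would push electron density toward the end of partner A remote from the oxygen. It reasoned that the amide group would draw density out of partner B and leave the carbon remote from the carbonyl as the best acceptor. The forecaster judged that this pairing would not join the best donor carbon to the best acceptor carbon, so the barrier should sit above that of the other pairing. The forecaster expected the bond to the acceptor carbon to be the shorter of the two at the saddle point. The bond to the carbon that bears the amide group should be the longer one, the forecaster argued. The forecaster pictured a saddle point that would keep much of the double-bond character of both partners yet would have moved toward ring closure, so it should lie centrally between the two sides.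

That is the expectation. I commit to it and go to the geometry. The reacting atoms form a ring of six atoms in an exo arrangement, with the amide carbonyl group s-cis to the C3-C9 double bond, and the path runs in one stage. The optimised saddle point has a single imaginary frequency of 490i cm-1.

I take the bond next to the amide group. In the calculation I find C6-C3 measuring 2.31 Å at the transition state. On this distance, the forecast of 2.35 Å for C6-C3 was 0.04 Å too long, which counts as a hit.

Then the bond next to the methoxy group. The same structure shows C1-C9 measuring 2.14 Å. The forecast of 2.15 Å for C1-C9 was 0.01 Å too long, which counts as a hit.

Now the energy. I need a convention, and here it is: the level is ωB97M-V/def2-TZVP//B3LYP-D3(BJ)/def2-SVP in the gas phase and the energies are given in electronic energy with zero-point energy, unless something else is named; a barrier is counted from the separated molecules. How high is the climb? I look at the other functionals too. With the saddle point and the minima on both sides kept as optimised at B3LYP-D3(BJ)/def2-SVP, the barrier in electronic energy with zero-point energy above the separated molecules in the gas phase comes to 13.9 kcal/mol at B3LYP-D3(BJ)/def2-SVP, 17.3 kcal/mol at M06-2X/6-311+G(d,p), 15.6 kcal/mol at M06-2X/6-31G(d), 19.8 kcal/mol at ωB97X-D/6-311+G(d,p) and 19.9 kcal/mol at ωB97M-V/def2-TZVP. For the height of the barrier, the blind forecast of 21.5 kcal/mol for the barrier in electronic energy with zero-point energy above the separated molecules at ωB97M-V/def2-TZVP//B3LYP-D3(BJ)/def2-SVP in the gas phase was 1.6 kcal/mol too high, which counts as a hit.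

What comes out on the far side? The computed result is a reaction energy in electronic energy with zero-point energy between the separate, relaxed molecules of the two sides at ωB97M-V/def2-TZVP//B3LYP-D3(BJ)/def2-SVP in the gas phase that comes to -38.0 kcal/mol.

One question remains: where does the saddle point lie between the two sides? For that I need bond orders, and bond orders are Wiberg bond orders in the IAO basis and charges are IAO charges, at B3LYP-D3(BJ)/def2-SVP. For the bond at the amide-bearing carbon, C6-C3 has covered 33% of the way to its product bond order at the transition state. For the bond at the methoxy-bearing carbon, C1-C9 has covered 40% of the way to its product bond order. The bond in the middle of partner A has a C4-C7 bond order of 1.41. The double bond of partner B stands at a C3-C9 bond order of 1.46. Over the two new bonds, on average the two forming bonds stand at 37% of their change in bond order. As to the place of the saddle point on the path, the blind forecast that the transition state would be central does not hold: the saddle point is early.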